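`Fc1cccc([C:6]2=[C:5](C(F)(F)F)[C@@H:8]3CC[C@H:3]2[C:4]3=[O:7])c1`

The two reactions differ in one group: C6 of the bridged ketone carries a 3-fluorophenyl group in `[O:7]=[C:4]1[C@H:8]2CC[C@@H:3]1[C:6](c1cccc(F)c1)=[C:5]2C(F)(F)F` and a phenoxy group in `[O:7]=[C:4]1[C@H:3]2CC[C@@H:8]1[C:5](C(F)(F)F)=[C:6]2Oc1ccccc1`. The rest of the skeleton is shared: a trifluoromethyl group on C5, a two-carbon bridge, and the carbonyl carbon C4 spanning C3 and C8. In both reactions the carbonyl bridge leaves as carbon monoxide: C3-C4 and C8-C4 break, C3-C6 and C5-C8 rise to double bonds, C4-O7 rises to a triple bond, and C6-C5 drops to a single bond. The ring that remains in the diene has six atoms. The changed group stands on a reacting atom, C6, and C6 is bonded to C3, one of the two carbons that give up C4. What does this exchange do to the barrier? Do the two breaking bonds respond alike? What happens to the charge on the carbons they leave behind, and where does each reaction end?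

The energies need a common footing: the level is ωB97M-V/def2-TZVP//B3LYP-D3(BJ)/def2-SVP in the gas phase and the energies are given in electronic energy, unless something else is named; a barrier is counted from the reactant at its lowest located minimum. In the calculation, from the 3-fluorophenyl member to the phenoxy member the barrier in electronic energy above the reactant at its lowest located minimum at ωB97M-V/def2-TZVP//B3LYP-D3(BJ)/def2-SVP in the gas phase goes down by 1.3 kcal/mol, from 37.8 kcal/mol to 36.5 kcal/mol. The geometry calculation offers a second pair of values for comparison: the barrier in electronic energy above the reactant at its lowest located minimum at B3LYP-D3(BJ)/def2-SVP in the gas phase for the phenoxy member, 34.0 kcal/mol, is lower than that for the 3-fluorophenyl member, 35.4 kcal/mol.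

Now the transition states, where bond orders are Wiberg bond orders in the IAO basis and charges are IAO charges, at B3LYP-D3(BJ)/def2-SVP. On the position along the path, the transition state is central in both members. The bonds come one at a time. C3-C4 is the breaking bond on the side of the changed group, and C8-C4 is its counterpart on the side of the trifluoromethyl group. How far has each come? C8-C4 and C3-C4 are about equally far along at the transition state of the 3-fluorophenyl member. Set side by side, the two members are about the same in the share of its change in bond order that C3-C4 has made, the share of its change in bond order that C8-C4 has made, the charge on C8 and the charge on C4, all at the transition state.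

Where does the step end? For the step as a whole, the reaction energy in electronic energy between the separate, relaxed molecules of the two sides at ωB97M-V/def2-TZVP//B3LYP-D3(BJ)/def2-SVP in the gas phase for the phenoxy member, 6.1 kcal/mol, is lower than that for the 3-fluorophenyl member, 8.1 kcal/mol.

Back at the transition state, one atom is still open: C3, the bridgehead bonded to C6. The charge on C3 at the transition state of the 3-fluorophenyl member, -0.11 e, is more positive than that at the transition state of the phenoxy member, -0.16 e. Does this charge go along with the barrier in this pair?

In this pair the lower barrier in electronic energy above the reactant at its lowest located minimum at ωB97M-V/def2-TZVP//B3LYP-D3(BJ)/def2-SVP in the gas phase goes with the more negative charge on C3 at the transition state.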